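How long are the four bonds to hydrogen at the saddle point of this step, and what does that saddle point cost? The step reads `C(N(CC#N)CC=C)(=O)[C@@H]([NH2+:4][C@:6]([O-:11])(Oc1ccccc1)OC(C)(C)C)C(C)(C)C.[c:1]1(=[O:9])cccc[nH:3]1>>c1(ccccc1)O[C@@:6](OC(C)(C)C)([OH:11])[NH:4][C@@H](C(C)(C)C)C(=O)N(CC#N)CC=C.[OH:9][c:1]1cccc[n:3]1`. As drawn, the step is a proton relay through 2-pyridone that turns a zwitterionic tetrahedral adduct into the neutral one.

Begin with the substrate. N4 bears H4 and a positive formal charge, and O11 bears a negative formal charge. Both atoms are bonded to C6, which also carries a phenoxy group and a tert-butoxy group. The other carbon on N4 holds a tert-butyl group and an amide carbonyl, and the amide nitrogen holds an allyl group and a cyanomethyl group. In the pyridone, N3 bears H3, and O9 is the carbonyl oxygen on C1, the ring neighbour of N3. Two bonds have to form, O11-H3 and H4-O9, and two have to break, N4-H4 and N3-H3. In the products N4 and O11 carry no formal charge, O11 holds the former H3, and O9 holds the former H4. O9-C1 becomes single.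

The two bonds that break show an N4-H4 separation of 1.05 Å at the path's reactant end and N3-H3 measuring 1.05 Å at the path's start. Which of N4-H4 and N3-H3 is the longer at the saddle point? N4-H4 in the transition structure, 1.23 Å, is shorter than N3-H3, 1.29 Å. And which of the two bonds to oxygen is the longer there? H4-O9 at the saddle point, 1.28 Å, is longer than O11-H3, 1.19 Å. On the product side, these bonds show O11-H3 measuring 1.00 Å at the product end and H4-O9 measuring 0.99 Å at the product end of the path.

A second measure comes in here: GFN2-xTB provided the bond orders, of Wiberg's kind. The transition state has a bond order of 0.51 for N4-H4 at the saddle and a bond order of 0.41 for N3-H3, the two bonds that break. The bonds that form show a bond order of 0.46 for O11-H3 and a bond order of 0.36 for H4-O9. Among the bonds to carbon, the computed structure has a bond order of 1.13 for C6-O11 and a bond order of 1.33 for O9-C1.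

What, then, does this saddle point cost? For the energies, the scale is gas-phase electronic energy, from the minimum at the start of the path, unless noted; at the start of the path the molecules form one complex. The origin of the structures and energies is the neural network potential OrbMol v2. The computation finds a barrier of 6.3 kcal/mol. The step comes out with a -2.1 kcal/mol reaction energy, from start to end of the path, with the products together as one complex. One initial conformer underlies the barrier. The potential approximates ωB97M-V with def2-TZVPD. To agree with DFT on steps of this kind, the energy of the saddle point was lowered by three tenths of a kcal/mol.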